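Exam question: for the reaction `CCC(=O)[C:4]1=[CH:6][C:9](=O)[C:5]1(C)C>>CCC(=O)[C:4]([CH:6]=[C:9]=O)=[C:5](C)C`, which bonds change, how high is the barrier, and where on the path does the transition state lie?

Answer: start from the groups as drawn. The reactant has a four-membered ring. Going round it, one meets C4, C6, C9 and C5. C4 carries a propanoyl group, and a ring double bond joins it to C6, which carries one hydrogen. C9 is the ring carbonyl carbon, with its oxygen outside the ring. C5 carries two methyl groups and is bonded to both C9 and C4.

On the right of the arrow the ring is gone. Both sides hold the same atoms, and no other species takes part. C9 still holds its oxygen and has double bonds on both sides, to that oxygen and to C6. C5 still holds both methyl groups and is doubly bonded to C4, which keeps the propanoyl group. Read across the arrow, the bond between the carbonyl carbon and the carbon with the two methyl groups is the one missing on the right.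

Four bonds change. C9-C5 breaks. C9-C6 rises to a double bond. C4-C5 rises to a double bond. C6-C4 drops to a single bond.

The step drawn here, read from left to right, is an electrocyclic ring opening of a cyclobutenone to a vinylketene.

How high does the energy stand at the transition state? Where in the stretch of bond change does that transition state lie? In how many stages do the bonds change? And how do the two ends of the path compare in energy?

For what comes next, the level is B3LYP-D3(BJ)/def2-SVP in the gas phase and the energies are given in electronic energy, unless something else is named; a barrier is counted from the minimum at the reactant end of the path. Bond orders are Wiberg bond orders in the IAO basis.

The atoms to look at on the climb are C9 and C5, the two ends of the ring bond that breaks. In the calculation, at 28% of the stretch of the path in which the bonds change the electronic energy at B3LYP-D3(BJ)/def2-SVP in the gas phase is 23.3 kcal/mol above the minimum at the reactant end of the path, with C9-C5 at 1.90 Å (bond order 0.65).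

At which place on the path is this bond half changed? C9-C5 is half changed at 41% of the stretch of the path in which the bonds change.

And the top of the path? The transition state lies at 46% of that stretch. Judged by how far the bond changes have come, the transition state is central.

For the height of that transition state, the calculation gives a 27.9 kcal/mol barrier in electronic energy above the minimum at the reactant end of the path at B3LYP-D3(BJ)/def2-SVP in the gas phase. Beside it stands a 31.8 kcal/mol barrier in electronic energy above the minimum at the reactant end of the path at ωB97M-V/def2-TZVP//B3LYP-D3(BJ)/def2-SVP in the gas phase.

What about the number of stages? Along the path the bonds change in one stage.

Beyond the transition state, C9 and C5 remain the pair of atoms to look at. In the computed path, at 75% of the stretch of the path in which the bonds change the electronic energy at B3LYP-D3(BJ)/def2-SVP in the gas phase is 21.1 kcal/mol above the minimum at the reactant end of the path, with C9-C5 at 2.39 Å (bond order 0.14). The point at 75% of that stretch is not the path's end: its energy stands 22.8 kcal/mol above the minimum at the product end of the path. In the calculation, the step has a reaction energy of -1.7 kcal/mol in electronic energy between the minima at the two ends of the path at B3LYP-D3(BJ)/def2-SVP in the gas phase.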